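In `C[C@H:8]1[CH:9]=[C:7](c2ccccn2)[O:2]1>>C/[CH:8]=[CH:9]/[C:7](c1ccccn1)=[O:2]`, O2-C8 is the one bond that breaks, and no pair of atoms gains a new connection. Three further bonds change as drawn: C7-C9 drops to a single bond, C9-C8 rises to a double bond, and O2-C7 rises to a double bond.

The step drawn here, read from left to right, is a four-electron ring opening of a 2H-oxete.

What sits on these atoms? The drawn reactant holds a four-membered ring with one oxygen atom in it. O2 is bonded to both C7 and C8, and C9 links those two carbons through the other side of the ring. C8 carries the methyl group and a hydrogen and is a stereocentre. C9 carries one hydrogen. C7 carries the pyridyl group, bound through the ring carbon next to the nitrogen. Every reacting atom lies in the ring, so the step needs no second molecule.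

The product is a ketone. Its carbonyl carbon C7 keeps the pyridyl group, and the methyl group on C8 stands trans to C7 across the C9-C8 double bond.

The drawing leaves several matters open. How long is the breaking bond at the transition state? How far has each bond moved there? Does charge shift between the two atoms that part?

Take the breaking bond. The optimised path has an O2-C8 distance of 1.48 Å at the reactant end of the path, and then an O2-C8 distance of 1.97 Å at the transition state.

Now the progress of the bonds. Bond orders are Wiberg bond orders in the IAO basis and charges are IAO charges, at B3LYP-D3(BJ)/def2-SVP. The breaking bond stands at O2-C8 with a bond order of 0.52 at the transition state, and O2-C8 has made 46% of its change in bond order. The other bonds of the ring stand at O2-C7 with a bond order of 1.31, C9-C8 with a bond order of 1.24 and C7-C9 with a bond order of 1.47.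

What happens to the charges on the two atoms that part? The ring holds O2 with a charge of -0.40 e at the reactant end of the path and C8 with a charge of 0.13 e. Moving along the path, the same two atoms carry O2 with a charge of -0.47 e at the transition state and C8 with a charge of 0.12 e.

Where does this structure lie between reactant and product? The saddle point is central, and the path has a single stage.

How high is the climb? What follows is free energy (harmonic, 1 M) at ωB97M-V/def2-TZVP on geometries from B3LYP-D3(BJ)/def2-SVP in the gas phase wherever nothing else is named, with each barrier counted from the reactant at its lowest located minimum. Reaching the saddle point takes a barrier of 23.3 kcal/mol in free energy (harmonic, 1 M) above the reactant at its lowest located minimum at ωB97M-V/def2-TZVP//B3LYP-D3(BJ)/def2-SVP in the gas phase.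

Where does the step end? It arrives at the open-chain ketone `C/C=C/C(=O)c1ccccn1`, with a reaction energy in free energy (harmonic, 1 M) between the separate, relaxed molecules of the two sides at ωB97M-V/def2-TZVP//B3LYP-D3(BJ)/def2-SVP in the gas phase that comes to -25.7 kcal/mol.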